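`COC[C@:8]1(C)[CH:7]=[CH:1][CH2:3][S:4]1(=O)=O`

C8 carries a methyl group and a methoxymethyl group, has no hydrogen, and is bonded to S4, which bears two oxygens. On the other side of S4 stands C3, a methylene carbon. C7, next to C8, is joined to C1 by a double bond, and C1 is bonded to C3. The ring as drawn has five members, one sulfur and four carbons. The reaction is `COC[C@:8]1(C)[CH:7]=[CH:1][CH2:3][S:4]1(=O)=O>>COC/[C:8](C)=[CH:7]\[CH:1]=[CH2:3].O=[S:4]=O`. The step drawn here, read from left to right, is a cheletropic loss of sulfur dioxide from a 3-sulfolene to a diene.

Two bonds break, C8-S4 and C3-S4, and the sulfur atom leaves with its two oxygens. C8-C7 rises to a double bond, C1-C3 rises to a double bond, and C7-C1 drops to a single bond. The four carbons remain as an open chain, with the methyl and methoxymethyl groups still on C8 and with C3 as its methylene end.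

The forecaster argued that both carbon-sulfur bonds would break at one saddle point. The step would then run in one stage, with no intermediate on either side. The forecaster reasoned that the two bonds would differ. It reasoned that a sulfur bond to the quaternary C8 would be weaker than the bond to the methylene C3. It also reasoned that the alkyl substituents should stabilise radical-like or cation-like character at C8 as that bond lengthened. The forecaster concluded that C8-S4 would stretch first and that C3-S4 would trail it on a single uneven path.

The forecaster reasoned that the step would be uphill in electronic energy because two strong sigma bonds would be traded for one new pi bond and a gain of conjugation. It reasoned that an uphill step should move the transition state toward the products. The forecaster judged that the opening of the ring and the onset of conjugation would temper that shift, and that the transition state would be central. The forecaster thought that the quaternary C8 should lower the barrier relative to an unsubstituted ring.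

Following the path calls for a convention: unless something else is named, an energy here is an electronic energy at B3LYP-D3(BJ)/def2-SVP in the gas phase, and a barrier is counted from the minimum at the reactant end of the path. Reading the progress of a bond calls for a definition as well: the bond orders are of Wiberg's kind, in the IAO basis. What does the profile look like as a whole? The blind forecast that the path would run in one stage holds: the path runs in one stage.

S4 and its two carbon neighbours are the atoms to watch on the climb, and at 26% of the stretch of the path in which the bonds change the electronic energy at B3LYP-D3(BJ)/def2-SVP in the gas phase is 11.7 kcal/mol above the minimum at the reactant end of the path, with C8-S4 at 2.22 Å (bond order 0.48), C3-S4 at 1.95 Å (0.64). Where does the top of the climb lie? The transition state lies at 45% of the stretch of the path in which the bonds change. At that saddle point the calculation finds a 16.7 kcal/mol barrier in electronic energy above the minimum at the reactant end of the path at B3LYP-D3(BJ)/def2-SVP in the gas phase. A second level of theory gives a 30.6 kcal/mol barrier in electronic energy above the minimum at the reactant end of the path at ωB97M-V/def2-TZVP//B3LYP-D3(BJ)/def2-SVP in the gas phase. On the height of the barrier, the blind forecast of 30.0 kcal/mol for the barrier in electronic energy above the minimum at the reactant end of the path at B3LYP-D3(BJ)/def2-SVP in the gas phase lies 13.3 kcal/mol over the calculated value.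

How far have the bonds come at the saddle point? The blind forecast that the transition state would be central holds: judged by how far the bond changes have come, the transition state is central. Do the two carbon-sulfur bonds change one after the other? C8-S4 is half changed at 39% of the stretch of the path in which the bonds change, and C3-S4 is half changed at 47% of that stretch. The blind forecast that C8-S4 would change before C3-S4 along the path has the numbers leaning in its favour: they put C8-S4 ahead, though not by enough on every measure for a firm call.

Beyond the saddle point the same atoms are watched once more, and at 98% of the stretch of the path in which the bonds change the electronic energy at B3LYP-D3(BJ)/def2-SVP in the gas phase is 2.4 kcal/mol above the minimum at the reactant end of the path, with C8-S4 at 2.90 Å (bond order 0.04), C3-S4 at 2.92 Å (0.05). At 98% of that stretch the path is not yet at its end: the energy there lies 10.5 kcal/mol above the minimum at the product end of the path. The whole step has a reaction energy in electronic energy between the minima at the two ends of the path at B3LYP-D3(BJ)/def2-SVP in the gas phase that comes to -8.1 kcal/mol. B3LYP-D3(BJ)/def2-SVP puts this step's reaction energy too low: on the same geometries ωB97M-V/def2-TZVP gives +3.5 kcal/mol. In electronic energy the step is therefore uphill, not downhill.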